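We start from the same two molecules for both paths, `N#CC[C:2](CC#N)=[S+:6][O-:1]` and `CO[C:3]#[C:8]C`, and we draw them side by side on the board. In the sulfur partner, C2 is doubly bonded to S6, S6 bears the formal positive charge, O1 bears the negative one, and two cyanomethyl groups stand on C2. In the alkyne, the triple bond joins C3, which bears the methoxy group, to C8, which bears the methyl group. Let us look at the two ends of the chain C2, S6, O1. Each end can bond to one alkyne carbon, so a ring of five atoms closes with S6 inside it.

The fork lies in the pairing, and we can write it out atom by atom. On the methoxy-bearing carbon at carbon path, C2-C3 forms and O1-C8 forms, which gives `CO[C:3]1=[C:8](C)[O:1][S:6][C:2]1(CC#N)CC#N`. On the methoxy-bearing carbon at oxygen path, C2-C8 forms and O1-C3 forms, which gives `CO[C:3]1=[C:8](C)[C:2](CC#N)(CC#N)[S:6][O:1]1`. Each path makes one new carbon-carbon bond and one new carbon-oxygen bond, and the two products are isomers. In each product, C2-S6 drops to a single bond and C3-C8 drops to a double bond.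

Before we go on, we need one convention: by bond order is meant the Wiberg bond order in the IAO basis, by charge the IAO charge, at B3LYP-D3(BJ)/def2-SVP. Now we can put the open matters on the board. What lengths do the new bonds have at each transition state? How high is each barrier? Which atoms carry a different charge from one path to the other?

We take the pairing of C3 with C2 to begin with. In the optimised structure, the five reacting atoms form a ring, with C2-C3 at 2.18 Å and O1-C8 at 2.31 Å at the transition state of the methoxy-bearing carbon at carbon path. Across the fork, the matching ring of five atoms has C2-C8 at 2.09 Å and O1-C3 at 2.66 Å at the transition state of the methoxy-bearing carbon at oxygen path. Which of the two new bonds has come further on this second path? At the transition state of the methoxy-bearing carbon at oxygen path, O1-C3 is less advanced than C2-C8. And where do the two saddle points sit along their paths? The transition state is early in both paths.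

Now we turn to the energies. Unless something else is named, an energy here is an electronic energy at ωB97M-V/def2-TZVP on geometries from B3LYP-D3(BJ)/def2-SVP in the gas phase and a barrier is counted from the separated molecules. Setting the two paths next to each other, going from the methoxy-bearing carbon at carbon path to the methoxy-bearing carbon at oxygen path lowers the barrier in electronic energy above the separated molecules at ωB97M-V/def2-TZVP//B3LYP-D3(BJ)/def2-SVP in the gas phase by 2.0 kcal/mol, from 18.2 kcal/mol to 16.2 kcal/mol. The methoxy-bearing carbon at oxygen path is favoured over the methoxy-bearing carbon at carbon path, of the paths computed. What does the functional used for the geometries give for the same two barriers? The barrier in electronic energy above the separated molecules at B3LYP-D3(BJ)/def2-SVP in the gas phase on the methoxy-bearing carbon at oxygen path, 4.8 kcal/mol, is lower than that on the methoxy-bearing carbon at carbon path, 7.3 kcal/mol. And what about the two products? The reaction energy in electronic energy between the separate, relaxed molecules of the two sides at ωB97M-V/def2-TZVP//B3LYP-D3(BJ)/def2-SVP in the gas phase on the methoxy-bearing carbon at carbon path, -59.7 kcal/mol, is higher than that on the methoxy-bearing carbon at oxygen path, -64.7 kcal/mol.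

That leaves the charges, and we go through them atom by atom. What happens at C2, the carbon that bonds to the alkyne on both paths? The charge on C2 at the transition state of the methoxy-bearing carbon at carbon path, -0.12 e, and that at the transition state of the methoxy-bearing carbon at oxygen path, -0.10 e, are about the same. How do the two alkyne carbons compare? The calculation has C3 with a charge of 0.08 e at the transition state of the methoxy-bearing carbon at carbon path and C8 with a charge of -0.03 e. Across the fork stand C3 with a charge of 0.22 e at the transition state of the methoxy-bearing carbon at oxygen path and C8 with a charge of -0.13 e. And what of O1, the other end of the chain? The charge on O1 at the transition state of the methoxy-bearing carbon at oxygen path, -0.80 e, is more negative than that at the transition state of the methoxy-bearing carbon at carbon path, -0.72 e. Does the charge on O1 go along with the barrier here?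

In this pair the lower barrier in electronic energy above the separated molecules at ωB97M-V/def2-TZVP//B3LYP-D3(BJ)/def2-SVP in the gas phase goes with the more negative charge on O1 at the transition state.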